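Student: the same nitrile oxide and the same chloro enone can join in two orientations, so how do I think through which carbon takes the oxygen, and how high is each barrier?

Start with what is drawn. The dipole is `FC(F)(F)[C:6]#[N+:1][O-:8]`. Its reacting atoms are C6, N1 and O8 in a row. C6 bears the trifluoromethyl group, N1 has the formal positive charge and O8 the formal negative one. The partner is `O=C1CCC[CH:2]=[C:9]1Cl`, a six-membered ring with a ketone. Its double bond runs between C2 and C9. C2 bears one hydrogen and is joined to a ring methylene. C9 bears the chlorine and is joined to the carbonyl carbon, and it has no hydrogen.

Now the fork. On path 1 the bond C6-C2 forms and the bond O8-C9 forms, which gives `O=C1CCC[C@@H:2]2[C:6](C(F)(F)F)=[N:1][O:8][C@:9]12Cl`; there the chlorine and the new ring oxygen stand on the same carbon. On path 2 the bond C6-C9 forms and the bond O8-C2 forms, which gives `O=C1CCC[C@H:2]2[O:8][N:1]=[C:6](C(F)(F)F)[C@@:9]12Cl`; there the chlorine stands on the carbon that is joined to C6. On both paths C6-N1 drops to a double bond and the alkene bond between C2 and C9 drops to a single bond. The reacting atoms form a ring of five atoms at each transition state.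

What would one expect from the structures alone? A forecaster reasoned that C9 has all its positions taken by the chlorine and the carbonyl carbon. It reasoned that path 2 would have to bring the carbon with the trifluoromethyl group onto that position. Path 1 would put only the oxygen there, and the carbon-carbon bond would go to the open methine C2. The forecaster thought that a lone pair of the chlorine would steady positive character growing on C9 along path 1. It thought that path 2 would instead gain from enolate-like negative character at C9, and it judged that this gain would be offset by joining two such carbons. The forecaster expected that path 1 would have the lower barrier.

A word on the convention: energies are given in electronic energy at ωB97M-V/def2-TZVP//B3LYP-D3(BJ)/def2-SVP in the gas phase, unless something else is named, and a barrier is counted from the separated molecules. On the two barriers, the blind forecast that path 1 would have the lower barrier does not hold: the barrier in electronic energy above the separated molecules at ωB97M-V/def2-TZVP//B3LYP-D3(BJ)/def2-SVP in the gas phase on path 2, 12.3 kcal/mol, and that on path 1, 13.2 kcal/mol, are about the same. As for the gap, the barrier in electronic energy above the separated molecules at ωB97M-V/def2-TZVP//B3LYP-D3(BJ)/def2-SVP in the gas phase of path 1 and that of path 2 lie 0.9 kcal/mol apart, which counts as about the same. In the calculation path 2 and path 1 lie too close to name a winner.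

Next, look at the two saddle points themselves. On how bonds are counted, the bond orders are of Wiberg's kind, in the IAO basis, at B3LYP-D3(BJ)/def2-SVP. The optimised structure has 2.10 Å for C6-C2 and 2.56 Å for O8-C9 at the transition state of path 1. In bond order, C6-C2 has made 35% of its change in bond order, and O8-C9 has made 15% of its change in bond order. For the sequence there, at the transition state of path 1, O8-C9 is less advanced than C6-C2.

Turn to the other orientation. Its saddle point shows 2.22 Å for C6-C9 and 2.27 Å for O8-C2 at the transition state of path 2. Here C6-C9 has made 29% of its change in bond order, and O8-C2 has made 26% of its change in bond order. As to where the saddle points lie along the way, the transition state is early in both paths.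

Then the product side. For the two bicyclic products, the reaction energy in electronic energy between the separate, relaxed molecules of the two sides at ωB97M-V/def2-TZVP//B3LYP-D3(BJ)/def2-SVP in the gas phase on path 1, -50.3 kcal/mol, is lower than that on path 2, -48.8 kcal/mol.

Finally, the same two barriers can be read at the level of the geometries: the barrier in electronic energy above the separated molecules at B3LYP-D3(BJ)/def2-SVP in the gas phase on path 2, 7.7 kcal/mol, and that on path 1, 7.1 kcal/mol, are about the same.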